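The bonds to make and to change can be read off the labels in `O=C(c1ccc([C:9]#[N+:3][S-:7])cc1)C(F)(F)F.C[CH:1]=[CH2:8]>>C[C@@H:1]1[S:7][N:3]=[C:9](c2ccc(C(=O)C(F)(F)F)cc2)[CH2:8]1`. As drawn, from left to right, this step is a 1,3-dipolar cycloaddition of a nitrile sulfide to an alkene. Two bonds have to be made: C9-C8 and S7-C1. Nothing breaks outright. C8-C1, the double bond of the alkene, drops to a single bond. C9-N3, drawn as a triple bond in the nitrile sulfide, is drawn as a double bond in the product. In the nitrile sulfide, the atoms C9, N3 and S7 form a chain of three, with the formal positive charge on N3 and the formal negative charge on S7. C9 carries a benzene ring. At the opposite position of that ring stands a ketone carbonyl with a trifluoromethyl group on it. The ketone has no labelled atom, and none of its bonds is on the list of changes. The alkene is propene. C1 is its substituted end, with a methyl group and one hydrogen, and C8 is its methylene end, with two hydrogens. As drawn, S7 pairs with the methyl-bearing carbon C1, and C9 pairs with the methylene end C8. The product holds a new five-membered ring of one sulfur, one nitrogen and three carbons, and it is drawn with no formal charges. C1 now bears S7 beside its methyl group and hydrogen, and it is drawn with one defined configuration. C8 is a ring methylene joined to C9. C9 keeps its benzene ring, and S7 keeps its bond to N3. Counted from the separated molecules: electronic energies, gas phase, geometries from B3LYP-D3(BJ)/def2-SVP throughout. -7.8 kcal/mol: by so much this step's barrier moves from B3LYP/def2-SVP, 12.0 kcal/mol, to B3LYP-D3(BJ)/def2-SVP, 4.2 kcal/mol. Among the 453 steps of its class computed alike the median move is -9.6 kcal/mol; between -11.5 kcal/mol and -7.5 kcal/mol lie eight of ten: this step lies inside that span. What to allow for on a next step of this class computed alike: 2.1 kcal/mol around the barrier at B3LYP/def2-SVP with the class's median added, as in eight of ten or more of these steps. On this step itself 12.0 kcal/mol with the median added gives 2.4 kcal/mol, 1.8 kcal/mol from the 4.2 kcal/mol at B3LYP-D3(BJ)/def2-SVP: within that allowance.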